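`C/C(=[C-:8]\N)[NH+:5](C)[CH3:6]`

What does a methyl group in place of a hydrogen on the charged nitrogen do to the shift of a methyl group from nitrogen to carbon, to its barrier and to its transition state?

The single change sits on N5: the hydrogen member `C/C(=[C-:8]\N)[NH+:5](C)[CH3:6]` has a hydrogen there beside its two methyl groups, and the methyl member `C/C(=[C-:8]\N)[N+:5](C)(C)[CH3:6]` has a third methyl group in that place. Each structure carries the amino group on C8 and a methyl group on the carbon between N5 and C8. In both members the migrating methyl group holds C6, bonded to N5 at the start. C6-N5 breaks and C6-C8 forms, and the formal charges on N5 and C8 are gone in the products `C[NH:5]/C(C)=[C:8](\[CH3:6])N` and `[CH3:6]/[C:8](N)=C(/C)[N:5](C)C`. The varied group stands directly on N5, an atom that loses a bond; one carbon separates N5 from C8, the atom that gains one.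

How high is the barrier in each member? What happens at the transition state to C6-N5, the bond on the changed atom, and what to C6-C8? How evenly do the two bonds change, and where does the step end?

For the energies, unless something else is named, an energy here is an electronic energy at ωB97M-V/def2-TZVP on geometries from B3LYP-D3(BJ)/def2-SVP in the gas phase, and a barrier is counted from the minimum at the reactant end of the path. In the calculation, from the hydrogen member to the methyl member the barrier in electronic energy above the minimum at the reactant end of the path at ωB97M-V/def2-TZVP//B3LYP-D3(BJ)/def2-SVP in the gas phase goes down by 3.4 kcal/mol, from 40.9 kcal/mol to 37.5 kcal/mol.

Now the two transition states. The bond to look at next is C6-N5, on the atom that carries the varied group, and then C6-C8, the new bond at C6. For the progress of these bonds, by bond order is meant the Wiberg bond order in the IAO basis, at B3LYP-D3(BJ)/def2-SVP. Bond by bond, the two members are about the same in the C6-C8 distance, the C6-N5 distance, the mean share of their change in bond order that the two forming and breaking bonds have made and the synchronicity, all at the transition state. Along the path, the transition state is central in both members.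

Where the step ends comes next, with N5 neutral and C6 bonded to C8 in both members. For the whole step, the reaction energy in electronic energy between the minima at the two ends of the path at ωB97M-V/def2-TZVP//B3LYP-D3(BJ)/def2-SVP in the gas phase for the hydrogen member, -64.2 kcal/mol, and that for the methyl member, -64.8 kcal/mol, are about the same.

How far does the effect on the barrier hang on the energy method? The geometry calculation carries barriers of its own. The hydrogen member has a barrier of 34.9 kcal/mol in electronic energy above the minimum at the reactant end of the path at B3LYP-D3(BJ)/def2-SVP in the gas phase for the hydrogen member. The methyl member has a barrier of 30.8 kcal/mol in electronic energy above the minimum at the reactant end of the path at B3LYP-D3(BJ)/def2-SVP in the gas phase for the methyl member.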